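`[CH:4]#[N+:7][O-:1].C[C:5](C)=[S:9]`

Two bonds have to be made, C4-S9 and O1-C5, in `[CH:4]#[N+:7][O-:1].C[C:5](C)=[S:9]>>C[C:5]1(C)[O:1][N:7]=[CH:4][S:9]1`. The step drawn here, read from left to right, is a 1,3-dipolar cycloaddition of a nitrile oxide to a thiocarbonyl group. On the left, `[CH:4]#[N+:7][O-:1]` is the nitrile oxide: C4 carries one hydrogen and a triple bond to N7, N7 has a formal plus charge, and O1 at the end of the chain has a formal minus charge. Its partner `C[C:5](C)=[S:9]` is thioacetone, where C5 carries two methyl groups and a double bond to S9. On the right stands `C[C:5]1(C)[O:1][N:7]=[CH:4][S:9]1`, a five-membered ring of C5, O1, N7, C4 and S9, with both formal charges gone. C4-S9 joins the carbon end of the nitrile oxide to the sulfur, and O1-C5 joins its oxygen end to the thiocarbonyl carbon. No bond breaks outright: C4-N7 drops to a double bond, and S9-C5 drops to a single bond. By reaction energy is meant the difference between the separate, relaxed molecules of the two sides; the geometries come from B3LYP-D3(BJ)/def2-SVP and stay the same at both levels; the energies are electronic, in the gas phase. This step's reaction energy is -40.7 kcal/mol at B3LYP-D3(BJ)/def2-SVP and -47.3 kcal/mol at ωB97M-V/def2-TZVP; that is a shift of -6.6 kcal/mol. For this class (71 counted steps), the median shift is -7.5 kcal/mol, with eight of ten between -9.4 kcal/mol and -6.5 kcal/mol; this step is among those counted and lies inside that span. On a further step of the class, the reaction energy at ωB97M-V/def2-TZVP is estimated as the one at B3LYP-D3(BJ)/def2-SVP less 7.5 kcal/mol, give or take 1.9 kcal/mol, that span's farthest reach from its median; the margin tells how well the one level can stand in for the other in this class, not how accurate either is. Applied to this step, the rule turns -40.7 kcal/mol into -48.2 kcal/mol (less 7.5 kcal/mol); the value computed at ωB97M-V/def2-TZVP is -47.3 kcal/mol, 0.9 kcal/mol away, inside the margin.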